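A: How high is the barrier for this gold complex?
B: Begin with the drawing: `[Au+:2]<-1(<-[P:4](c2ccccc2)(c2ccccc2)c2ccccc2)<-[C:5](C)#[C:3]1c1ccc(-c2nc(Nc3ccc(O)cc3)ncc2)cc1[NH2:1]>>[Au:2]([C:3]1c2c([NH2+:1][C:5]=1C)cc(cc2)-c1ccnc(n1)Nc1ccc(cc1)O)<-[P:4](c1ccccc1)(c1ccccc1)c1ccccc1`
A: Where do the numbers come from?
B: The origin of both energies and geometries is OrbMol v2, a neural network potential.
A: What sits on Au2 at the start?
B: The ligands of Au2 at the start include triphenylphosphine. The alkyne C3-C5 is the other ligand, held side-on, with a methyl group on C5 and a benzene ring on C3. That ring carries the amino nitrogen N1 on the carbon next to the one that bears C3, and also a pyrimidine ring with a hydroxyanilino group.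
A: Which atoms move?
B: In the drawing C5-N1 forms while Au2-C5 breaks. The step is the closure of a five-membered ring by a neighbouring heteroatom on a gold-bound alkyne. The system carries one positive charge in all, and the counterion was left out.
A: How far has N1 come at the transition state, and does Au2 still hold C5 there?
B: At the transition state C5-N1 is 2.32 Å, at the end 1.52 Å. At the transition state Au2-C5 is 2.83 Å; it is 2.27 Å at the start and 3.14 Å at the end.
A: And how does Au2 stand towards C3?
B: Au2-C3 moves from 2.30 Å at the start to 2.11 Å at the saddle point and to 2.06 Å at the end. At the start the angle Au2-C3-C5 is 73°, at the saddle point 113°, at the end 134°. The angle P4-Au2-C3 is 164° at the saddle and 165° at the end.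
A: Does the alkyne link C3-C5 stretch along the way?
B: C3-C5 is 1.26 Å at the saddle, against 1.23 Å at the start and 1.33 Å at the end.
A: What level lies behind the energies?
B: OrbMol v2 approximates ωB97M-V/def2-TZVPD, and a small network trained at this level on like steps corrected the electronic energies.
A: Then back to my first question.
B: The zero is the first minimum, in gas-phase electronic energy, if nothing else is said. This step has a barrier of 16.7 kcal/mol in electronic energy. A single starting conformer lies behind the barrier.
A: And with the thermal terms added?
B: The calculation gives 16.9 kcal/mol as the free energy of activation at 298 K and one atmosphere (low modes after Grimme). The correction enters the electronic energy only, and the thermal terms are the potential's own. The electronic energies hold no zero-point energy.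
A: Where does the step finish?
B: The step ends 3.1 kcal/mol below its start in electronic energy. The end faces a return barrier of 19.8 kcal/mol in electronic energy. In free energy at 298 K, the end minus the start is 1.2 kcal/mol.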